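`[CH2:5]=[N+:1]=[N-:6].COB(OC)[C:3]#[CH:2]`

Look at the ring of five atoms in which the bonds change at the saddle point: C5, N1 and N6 from one molecule, C3 and C2 from the other. The whole step is `[CH2:5]=[N+:1]=[N-:6].COB(OC)[C:3]#[CH:2]>>COB(OC)[C:3]1=[CH:2][CH2:5][N:1]=[N:6]1`. The three-atom partner is `[CH2:5]=[N+:1]=[N-:6]`, a methylene end C5 joined to N1, which carries the formal positive charge, and then N6 with the formal negative charge. The other partner is `COB(OC)[C:3]#[CH:2]`, an alkyne whose C3 bears the boron atom with its two methoxy groups, while C2 bears a hydrogen.

What must happen for `COB(OC)[C:3]1=[CH:2][CH2:5][N:1]=[N:6]1` to result? Two new bonds are needed. C5-C2 forms, and N6-C3 forms. The double bond C5-N1 drops to a single bond. The triple bond C2-C3 becomes the double bond of the product. So the boron-bearing carbon ends up next to nitrogen, and the methylene group next to C2.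

Now you need an energy, and with it a convention. Keep this in mind for everything that comes: barriers are counted from the complex of the two partners; unless something else is named they are given in electronic energy, in the gas phase, at B3LYP-D3(BJ)/def2-SVP. The saddle point and the minima on both sides of it were optimised at that level, and every other level named below is a single point on those geometries.

How high is the barrier at the geometry's own level? The calculation finds a barrier in electronic energy above the complex of the two partners at B3LYP-D3(BJ)/def2-SVP in the gas phase that comes to 13.2 kcal/mol. What remains when the dispersion term is left out? Then you get a barrier in electronic energy above the complex of the two partners at B3LYP/def2-SVP//B3LYP-D3(BJ)/def2-SVP in the gas phase that comes to 14.8 kcal/mol. On that term itself, at B3LYP-D3(BJ)/def2-SVP, in electronic energy, the D3(BJ) dispersion term lowers the barrier, counted from the complex of the two partners, by 1.6 kcal/mol.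

What do the other levels give for the same saddle point? Take them name by name. One of them yields a barrier in electronic energy above the complex of the two partners at PBE0-D3(BJ)/def2-SVP//B3LYP-D3(BJ)/def2-SVP in the gas phase that comes to 11.8 kcal/mol. Next in the row stands a barrier in electronic energy above the complex of the two partners at M06-2X/6-31G(d)//B3LYP-D3(BJ)/def2-SVP in the gas phase that comes to 14.8 kcal/mol. With the other basis set you read a barrier in electronic energy above the complex of the two partners at M06-2X/6-311+G(d,p)//B3LYP-D3(BJ)/def2-SVP in the gas phase that comes to 16.0 kcal/mol. Finally there is a barrier in electronic energy above the complex of the two partners at ωB97X-D/def2-TZVP//B3LYP-D3(BJ)/def2-SVP in the gas phase that comes to 16.7 kcal/mol.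

And how much energy does the step set free? For the geometry's own level the result is a reaction energy of -46.0 kcal/mol in electronic energy between the minima at the two ends of the path at B3LYP-D3(BJ)/def2-SVP in the gas phase. Two further values are worth noting down, namely a reaction energy of -55.5 kcal/mol in electronic energy between the minima at the two ends of the path at PBE0-D3(BJ)/def2-SVP//B3LYP-D3(BJ)/def2-SVP in the gas phase and a reaction energy of -48.2 kcal/mol in electronic energy between the minima at the two ends of the path at ωB97X-D/def2-TZVP//B3LYP-D3(BJ)/def2-SVP in the gas phase.

Now the shifts against the geometry's own level, in the same order of levels. To begin, in electronic energy in the gas phase, the change from B3LYP-D3(BJ)/def2-SVP to PBE0-D3(BJ)/def2-SVP//B3LYP-D3(BJ)/def2-SVP lowers the barrier, counted from the complex of the two partners, by 1.4 kcal/mol. Then, in electronic energy in the gas phase, the change from B3LYP-D3(BJ)/def2-SVP to M06-2X/6-31G(d)//B3LYP-D3(BJ)/def2-SVP raises the barrier, counted from the complex of the two partners, by 1.6 kcal/mol. After that, in electronic energy in the gas phase, the change from B3LYP-D3(BJ)/def2-SVP to M06-2X/6-311+G(d,p)//B3LYP-D3(BJ)/def2-SVP raises the barrier, counted from the complex of the two partners, by 2.8 kcal/mol. To close the row, in electronic energy in the gas phase, the change from B3LYP-D3(BJ)/def2-SVP to ωB97X-D/def2-TZVP//B3LYP-D3(BJ)/def2-SVP raises the barrier, counted from the complex of the two partners, by 3.5 kcal/mol.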